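`COC(=O)C[N-:9]/[N+:2](C)=[N:6]/C.C[CH:8]=[CH2:3]>>COC(=O)C[N:9]1[N:2](C)[N:6](C)[C@H:8](C)[CH2:3]1`

`C/[N:6]=[N+:2](\C)[N-:9]C(=O)C(F)(F)F.C[CH:8]=[CH2:3]>>C[N:6]1[N:2](C)[N:9](C(=O)C(F)(F)F)[CH2:3][C@@H:8]1C`

Read from left to right, both reactions drawn here are of one class: each is a 1,3-dipolar cycloaddition of an azimine to an alkene.

Note to self: one change separates the two azimines, and it is the group on N9. The (methoxycarbonyl)methyl member has a methylene carbon on N9, and that carbon carries the methyl ester. The trifluoroacetyl member has a carbonyl carbon on N9, and that carbon carries a trifluoromethyl group. The rest of the dipole is the same in both: the chain N9, N2, N6, with one methyl group on N2 and one on N6, a formal plus charge on N2 and a formal minus charge on N9. The alkene partner is propene in both, with C8 bearing its methyl group and C3 as the methylene end. The bond changes are shared. N6-C8 forms and N9-C3 forms. N6-N2 drops to a single bond, and C8-C3 drops to a single bond. N9 is one of the two azimine atoms that take a new bond, which puts the changed group directly on a reacting atom. Each product is a neutral, saturated five-membered ring of N9, N2, N6, C8 and C3, with methyl groups on N2, N6 and C8 and the member's own group on N9. C8 is a stereocentre in each product as drawn.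

The geometries come from B3LYP-D3(BJ)/def2-SVP for both levels; no lower barrier is named where the two lie within 1.0 kcal/mol; for either member a barrier is the height above the separated molecules; the numbers compared are electronic energies in the gas phase. For the (methoxycarbonyl)methyl member the barrier at B3LYP-D3(BJ)/def2-SVP is 19.8 kcal/mol, for the trifluoroacetyl member it is 3.8 kcal/mol: the trifluoroacetyl member has the lower one, by 16.0 kcal/mol. The barriers at B3LYP-D3(BJ)/def2-TZVP are 23.9 kcal/mol for the (methoxycarbonyl)methyl member and 10.1 kcal/mol for the trifluoroacetyl member; the trifluoroacetyl member's is the lower by 13.8 kcal/mol. The (methoxycarbonyl)methyl member's barrier moves by +4.1 kcal/mol from B3LYP-D3(BJ)/def2-SVP to B3LYP-D3(BJ)/def2-TZVP, the trifluoroacetyl member's by +6.3 kcal/mol: the gap (the trifluoroacetyl member's barrier less the (methoxycarbonyl)methyl member's) goes from -16.0 kcal/mol to -13.8 kcal/mol and so moves by 2.2 kcal/mol. For the 189 pairs counted in this class, which 162 reactions make up, by size, the median move is 6.3 kcal/mol for a barrier and 0.7 kcal/mol for a gap, and eight gaps of ten move by 1.3 kcal/mol or less; among the 117 pairs with a called gap at B3LYP-D3(BJ)/def2-SVP the order is the same at B3LYP-D3(BJ)/def2-TZVP for 86, the other way round for none and too close to call for 31; this pair is one of those counted. For a further pair of this class, the gap at B3LYP-D3(BJ)/def2-TZVP is estimated as the gap at B3LYP-D3(BJ)/def2-SVP, plus or minus 1.3 kcal/mol in eight cases of ten; a barrier by itself moves by 6.3 kcal/mol in the median, at least twice as far as a gap (0.7 kcal/mol); these numbers leave aside how near either level comes to the truth. This pair's own move of the gap, 2.2 kcal/mol, lies beyond the 1.3 kcal/mol of eight in ten; the order of the two holds, with the trifluoroacetyl member the lower at B3LYP-D3(BJ)/def2-SVP as at B3LYP-D3(BJ)/def2-TZVP.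

How often such an estimate holds was counted on some computed cases of the class; for further cases it may hold less often.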